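Start with the groups on the reacting atoms, in the reaction as drawn: `COC(OC)[C:6]#[N+:3][S-:7].C[C:4]#[C:8]C=O>>COC(OC)[c:6]1[n:3][s:7][c:8](C=O)[c:4]1C`. What do you see on the left? C6 carries the dimethoxymethyl group and stands in a triple bond to N3, which bears the positive formal charge, and S7 at the far end bears the negative one. In the second molecule, a triple bond joins C4 and C8; C4 carries a methyl group and C8 carries the aldehyde group. Which bonds are new? Two bonds form, C6-C4 and S7-C8. The product as drawn has a five-membered ring with one nitrogen, one sulfur and three carbons.

As drawn, from left to right, this step is a 1,3-dipolar cycloaddition of a nitrile sulfide to an alkyne.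

How high a barrier would you forecast from the structures alone? The forecaster reasoned that the aldehyde group would pull down the empty orbital of the alkyne. That orbital should then lie close to the filled orbital of the dipole. The forecaster assumed that nitrile sulfides would be high-energy dipoles with weak stabilisation. The forecaster concluded that the barrier should be low. And the reaction energy? The forecaster reasoned that two pi bonds would be traded for two sigma bonds. It argued that the charge separation of the dipole would vanish and that the new ring would gain aromatic stabilisation. Weaker sulfur bonds should temper this somewhat, but the value should still be strongly negative.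

Now to the calculation. Unless something else is named, an energy here is an electronic energy at ωB97M-V/def2-TZVP on geometries from B3LYP-D3(BJ)/def2-SVP in the gas phase, and a barrier is counted from the separated molecules. Every barrier that comes now belongs to one saddle point. We begin with the bare electronic energy, where the calculation finds a barrier in electronic energy above the separated molecules at ωB97M-V/def2-TZVP//B3LYP-D3(BJ)/def2-SVP in the gas phase that comes to 9.1 kcal/mol. The blind forecast of 11.0 kcal/mol for the barrier in electronic energy above the separated molecules at ωB97M-V/def2-TZVP//B3LYP-D3(BJ)/def2-SVP in the gas phase came out 1.9 kcal/mol too high, which counts as a hit.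

Take zero-point energy next, and you reach a barrier in electronic energy with zero-point energy above the separated molecules at ωB97M-V/def2-TZVP//B3LYP-D3(BJ)/def2-SVP in the gas phase that comes to 10.2 kcal/mol. The enthalpy of activation is the heat content of the saddle point minus that of the separated molecules, with zero-point and thermal energy counted in. For this step, that means a barrier in enthalpy above the separated molecules at ωB97M-V/def2-TZVP//B3LYP-D3(BJ)/def2-SVP in the gas phase that comes to 9.6 kcal/mol. Free energy brings a barrier in free energy (harmonic, 1 atm) above the separated molecules at ωB97M-V/def2-TZVP//B3LYP-D3(BJ)/def2-SVP in the gas phase that comes to 24.0 kcal/mol. Treat the low modes after Grimme, and you have a barrier in free energy (low modes after Grimme, 1 atm) above the separated molecules at ωB97M-V/def2-TZVP//B3LYP-D3(BJ)/def2-SVP in the gas phase that comes to 24.0 kcal/mol. Now the standard state: the harmonic treatment offers a barrier in free energy (harmonic, 1 M) above the separated molecules at ωB97M-V/def2-TZVP//B3LYP-D3(BJ)/def2-SVP in the gas phase that comes to 22.1 kcal/mol. The Grimme treatment there yields a barrier in free energy (low modes after Grimme, 1 M) above the separated molecules at ωB97M-V/def2-TZVP//B3LYP-D3(BJ)/def2-SVP in the gas phase that comes to 22.1 kcal/mol.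

Where does the step lead? It brings a reaction energy in electronic energy between the minima at the two ends of the path at B3LYP-D3(BJ)/def2-SVP in the gas phase that comes to -73.0 kcal/mol. It also brings a reaction energy in electronic energy between the minima at the two ends of the path at ωB97M-V/def2-TZVP//B3LYP-D3(BJ)/def2-SVP in the gas phase that comes to -80.7 kcal/mol. The reaction has a reaction energy in electronic energy between the separate, relaxed molecules of the two sides at ωB97M-V/def2-TZVP//B3LYP-D3(BJ)/def2-SVP in the gas phase that comes to -90.8 kcal/mol. The blind forecast of -72.0 kcal/mol for the reaction energy in electronic energy between the separate, relaxed molecules of the two sides at ωB97M-V/def2-TZVP//B3LYP-D3(BJ)/def2-SVP in the gas phase came out 18.8 kcal/mol too high.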